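The step under discussion is `C[CH:6]([O:5]O)[CH2:9][CH2:1]O>>C[CH:6]=[CH2:9].O[O:5][CH2:1]O`. How high is its barrier, and which of C1-C9 and C1-O5 is further along at the transition state? For the convention of the answer, energies are given in electronic energy at B3LYP-D3/TZVP in the gas phase, unless something else is named, and a barrier is counted from the reactant as the data set optimised it on its own. The energies are the RGD1 data set's own, at B3LYP-D3/TZVP; the set assigned the saddle point to this reaction with a trained classifier and reports no path followed from it at a DFT level; bond orders and charges are ours, at B3LYP-D3(BJ)/def2-SVP on the data set's geometries.

The solution begins with the drawn structures. In the reactant `C[CH:6]([O:5]O)[CH2:9][CH2:1]O`, C6 carries a methyl group, the hydroperoxy group through O5, and the methylene carbon C9. C9 is bonded in turn to C1, the carbon that holds the hydroxyl group. On the product side stand two molecules, `C[CH:6]=[CH2:9]` and `O[O:5][CH2:1]O`. In the first of them C6 and C9 share a double bond. In the second, O5 is attached to C1 and the oxygen-oxygen bond of the hydroperoxy group is kept.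

Setting the two sides next to each other fixes the list of changes. C1-O5 forms. C1-C9 breaks, and C6-O5 breaks. C6-C9 rises to a double bond. No hydrogen changes its place. The four atoms C1, O5, C6 and C9 are the whole reacting set, and at the saddle point they form a ring of four atoms.

What remains open is what that ring looks like. How far apart are the atoms of the three forming and breaking bonds? The calculation gives 1.99 Å for C1-O5 and 2.51 Å for C1-C9 and 1.57 Å for C6-O5 at the transition state.

Distances for bonds of different elements are awkward to compare directly, and bond orders serve the question of progress; here the charges are IAO charges and the bond orders are of Wiberg's kind, in the IAO basis, at B3LYP-D3(BJ)/def2-SVP on the data set's geometries. The carbon atom C1 is handed from C9 to O5, which raises the question of how much bonding it has to each partner at the saddle point. The calculation gives a bond order of 0.37 for C1-C9 at the transition state and a bond order of 0.36 for C1-O5. How do these values stand against each bond's whole change between reactant and product? In those terms C1-C9 has made 64% of its change in bond order, and C1-O5 has made 38% of its change in bond order. On the comparison the problem asks for, at the transition state, C1-C9 is further along than C1-O5.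

What of the second breaking bond and the emerging double bond? For these the calculation gives a bond order of 0.72 for C6-O5 at the transition state and a bond order of 1.20 for C6-C9. Between the two breaking bonds, at the transition state, C6-O5 is less advanced than C1-C9.

How high does a four-membered arrangement of this kind lie? The calculation gives an 86.2 kcal/mol barrier in electronic energy at B3LYP-D3/TZVP in the gas phase (above the reactant as the data set optimised it on its own). How do the two sides compare in energy? The calculation gives a reaction energy of 21.2 kcal/mol in electronic energy at B3LYP-D3/TZVP in the gas phase (between the molecules of the two sides, each as the data set optimised it on its own). For the back reaction, in which the two product molecules recombine, it gives a reverse barrier of 65.0 kcal/mol in electronic energy at B3LYP-D3/TZVP in the gas phase (above the separate products, each as the data set optimised it on its own).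

Answer: a barrier of 86.2 kcal/mol in electronic energy at B3LYP-D3/TZVP in the gas phase (above the reactant as the data set optimised it on its own); C1-C9 further along than C1-O5 at the transition state.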